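Let us begin with what is drawn on the board. We have `CC[C:5]#[N+:6][N-:7]C`, and three of its atoms will react: C5, N6 and N7. C5 carries an ethyl group and is drawn with a triple bond to N6. N6 bears the formal positive charge. N7 bears the formal negative charge and a methyl group. Across from it stands the alkene `N#C[C:2](C#N)=[CH2:8]`. Both cyano groups sit on C2, and C8 is a bare methylene end. The two ends of the alkene differ, the two ends of the three-atom unit differ too, and there are two ways to combine them.

One way joins C5 to C8 and N7 to C2. We call this the substituted carbon at nitrogen path, `CC[C:5]#[N+:6][N-:7]C.N#C[C:2](C#N)=[CH2:8]>>CC[C:5]1=[N:6][N:7](C)[C:2](C#N)(C#N)[CH2:8]1`, and it ends at `CC[C:5]1=[N:6][N:7](C)[C:2](C#N)(C#N)[CH2:8]1`. The other way joins C5 to C2 and N7 to C8. This is the substituted carbon at carbon path, `CC[C:5]#[N+:6][N-:7]C.N#C[C:2](C#N)=[CH2:8]>>CC[C:5]1=[N:6][N:7](C)[CH2:8][C:2]1(C#N)C#N`, and it ends at `CC[C:5]1=[N:6][N:7](C)[CH2:8][C:2]1(C#N)C#N`. On both paths two new bonds form, and the reacting atoms make a ring of five atoms at the transition state. On both, the alkene bond between C2 and C8 drops to a single bond, and C5-N6 is drawn as a double bond on the product side.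

What would one expect from these structures alone? The forecaster reasoned that electron density would flow from the three-atom unit into the alkene. It reasoned, probably mistakenly, that C5 would be the end most ready to donate; in a nitrile imine like this one, that end is usually the terminal nitrogen, N7. The forecaster argued that the acceptor orbital of the alkene would lean toward the bare methylene C8 and that the two cyano groups would do their best work on a C2 taking up negative charge. The forecaster reasoned that the best match would pair C5 with C8 and N7 with C2. On that reasoning, the rival pairing should be a mismatch for C5 and C2. The forecaster expected that the substituted carbon at nitrogen path would have the lower barrier. The forecaster judged that the mismatch would open a definite gap between the two barriers.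

Energies are given in electronic energy at ωB97M-V/def2-TZVP//B3LYP-D3(BJ)/def2-SVP in the gas phase, unless something else is named, and a barrier is counted from the separated molecules. On the order of the two paths, the blind forecast that the substituted carbon at nitrogen path would have the lower barrier does not hold: the barrier in electronic energy above the separated molecules at ωB97M-V/def2-TZVP//B3LYP-D3(BJ)/def2-SVP in the gas phase on the substituted carbon at nitrogen path, -6.2 kcal/mol, is higher than that on the substituted carbon at carbon path, -8.3 kcal/mol. The blind forecast of 4.0 kcal/mol for the gap by which the substituted carbon at nitrogen path would lie below the other, both barriers taken in electronic energy above the separated molecules at ωB97M-V/def2-TZVP//B3LYP-D3(BJ)/def2-SVP in the gas phase, came out 6.1 kcal/mol too large.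

We write the gap beside the two rings on the board: the barrier in electronic energy above the separated molecules at ωB97M-V/def2-TZVP//B3LYP-D3(BJ)/def2-SVP in the gas phase of the substituted carbon at nitrogen path lies 2.1 kcal/mol above that of the substituted carbon at carbon path. The substituted carbon at carbon path is favoured over the substituted carbon at nitrogen path, of the paths computed. A second pair of barriers stands beside it: the barrier in electronic energy above the separated molecules at B3LYP-D3(BJ)/def2-SVP in the gas phase on the substituted carbon at carbon path, -11.0 kcal/mol, and that on the substituted carbon at nitrogen path, -10.7 kcal/mol, are about the same. And where do the two paths end? The reaction energy in electronic energy between the separate, relaxed molecules of the two sides at ωB97M-V/def2-TZVP//B3LYP-D3(BJ)/def2-SVP in the gas phase on the substituted carbon at carbon path, -67.4 kcal/mol, and that on the substituted carbon at nitrogen path, -67.6 kcal/mol, are about the same.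

Now for the transition states themselves, and for the convention we read them by: the charges are IAO charges and the bond orders are of Wiberg's kind, in the IAO basis, at B3LYP-D3(BJ)/def2-SVP. How far have the new bonds come? The transition state is early in both paths. We take the bonds one path at a time. C5-C8 stands at 11% of its change in bond order at the transition state of the substituted carbon at nitrogen path, and N7-C2 stands at 3% of its change in bond order. Moving across the board, C5-C2 stands at 10% of its change in bond order at the transition state of the substituted carbon at carbon path, and N7-C8 stands at 30% of its change in bond order. Setting that pair against each other, at the transition state of the substituted carbon at carbon path, N7-C8 is further along than C5-C2.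

We turn from bonds to atoms, with the two transition states side by side. At the methyl-bearing end, the charge on N7 at the transition state of the substituted carbon at carbon path, -0.20 e, and that at the transition state of the substituted carbon at nitrogen path, -0.19 e, are about the same. The alkene carbons go on the board as well. One path shows a charge of -0.21 e on C8 at the transition state of the substituted carbon at nitrogen path and a charge of -0.11 e on C2. The other path shows a charge of -0.17 e on C2 at the transition state of the substituted carbon at carbon path and a charge of -0.18 e on C8. That leaves the ethyl-bearing end, where the charge on C5 at the transition state of the substituted carbon at carbon path, 0.12 e, is more positive than that at the transition state of the substituted carbon at nitrogen path, -0.01 e. Does the charge on C5 at the transition state go along with the barrier in this pair?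

In this pair the lower barrier in electronic energy above the separated molecules at ωB97M-V/def2-TZVP//B3LYP-D3(BJ)/def2-SVP in the gas phase goes with the more positive charge on C5 at the transition state.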